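What has to change in the bonds for this pair to close into one ring, `CC(=O)[C:4]#[N+:7][O-:6].CC(C)O[CH:1]=[CH2:5]>>CC(=O)[C:4]1=[N:7][O:6][C@@H:1](OC(C)C)[CH2:5]1`, and how high is the barrier on the way?

Two bonds have to be made, C4-C5 and O6-C1, and no bond has to be broken outright. Two multiple bonds give way in exchange: the triple bond C4-N7 drops to a double bond, and the double bond C5-C1 drops to a single bond.

Let us read this slowly off the drawing, starting on the left of the arrow. The nitrile oxide carries an acetyl group on C4, and its reacting chain runs C4, N7, O6, with a formal plus charge on N7 and a formal minus charge on O6. The vinyl ether has its double bond between C1 and C5: C1 bears the isopropoxy group and one hydrogen, and C5 is the methylene end.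

The two ends of that three-atom chain, C4 and O6, each need a carbon of the double bond. As drawn, O6 goes to C1 and C4 goes to C5, so the carbon with the isopropoxy group ends up bonded to the ring oxygen. The acetyl group stays on C4, which keeps a double bond to N7.

Now look to the right of the arrow. The ring of the product runs C4, N7, O6, C1, C5 and back to C4. The formal charges on N7 and O6 are gone. C1 has become a stereocentre with four different neighbours: O6, the isopropoxy oxygen, C5 and its hydrogen. No hydrogen moves anywhere, and no atom leaves, so both partners end up whole in the one product. The step has a saddle point at which the reacting atoms form a ring of five atoms.

Energies are electronic, at B3LYP-D3(BJ)/def2-SVP; the barrier is counted from the complex of the two partners; each number in a solvent rests on single points at the gas-phase geometries and is set against the gas phase; 0.5 kcal/mol or less counts as about the same.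

The calculation gives this step a barrier of 10.2 kcal/mol in the gas phase.

In the conductor-like model acetonitrile lowers the barrier by 0.6 kcal/mol and toluene lowers it by 0.3 kcal/mol: the second counts as about the same as in the gas phase.

In SMD acetonitrile lowers the barrier by 0.5 kcal/mol and toluene lowers it by 0.2 kcal/mol: both count as about the same as in the gas phase.

Which of the two continuum models is used, the conductor-like one or SMD, moves the barrier by no more than 0.5 kcal/mol for either solvent.

By charge is meant the IAO charge.

The labelled atoms are C1 and C5 of the vinyl ether's double bond and C4, N7 and O6 of the nitrile oxide, and at them C4-C5 and O6-C1 form, C4-N7 drops to a double bond and C5-C1 drops to a single bond.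

Signs aside, the labelled atoms bear 0.13 e less charge at the transition state than at the reactant end of the path.

Take 100 steps computed alike whose labelled atoms bear over 0.10 e less charge, signs aside, at the transition state: acetonitrile in the conductor-like model lowers the barrier in 31 of them, leaves it about the same in 36 and raises it in 33; this step is among the 31 with the lower barrier; in SMD acetonitrile leaves this step's barrier about the same.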